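What the forecaster could see in this case was limited to the structures, the bonds that change, the level of theory and the medium; it saw no number of the calculation. The reaction stands as `[CH2:6]=[NH+:1][CH2-:2].COc1ccccc1C[C:7]#[CH:5]>>COc1ccccc1C[C:7]1=[CH:5][CH2:6][NH:1][CH2:2]1`. As drawn, from left to right, this step is a 1,3-dipolar cycloaddition of an azomethine ylide to an alkyne. Partner A is `[CH2:6]=[NH+:1][CH2-:2]`, which bears N1, C2 and C6, and partner B is `[CH:5]#[C:7]Cc1ccccc1OC`, which bears C5 and C7.

Partner A is drawn with a positive charge on N1 and a negative charge on C2, and C6 is joined to N1 by a double bond. Neither C2 nor C6 carries a substituent. In partner B, C5 is the terminal carbon of the triple bond, and C7 carries a methylene that leads to a benzene ring with a methoxy group in the ortho position. Two bonds form, C6-C5 and C2-C7, and these close a ring of five atoms: N1, C2, C7, C5 and C6. C6-N1 drops to a single bond, and the product keeps a double bond between C5 and C7.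

The forecaster reasoned that partner A carried no stabilising groups and that it would be a strongly nucleophilic, very reactive dipole. It assumed that the methoxyphenyl group would act as a spectator because a methylene insulated it from the triple bond. The forecaster inferred that so reactive a dipole should find the climb from the complex of the two partners easy. The forecaster argued that partner A was symmetric, so any difference between the two forming bonds would come from the alkyne. It reasoned that the dipole should prefer the terminal carbon C5. It mistakenly thought that C7 would accommodate developing negative character better beside its alkyl substituent, though an alkyl group is a weak donor that tends to destabilise such charge. It expected C6-C5 to be the shorter forming bond at the transition state, and it expected C2-C7 to be the longer. The forecaster concluded that an easy climb and a strongly exothermic ring closure should put the transition state close to the reactant side, and it judged that the saddle point would be early.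

Turning to the calculation, unless the sentence names something else, read every energy as electronic energy at ωB97M-V/def2-TZVP on geometries from B3LYP-D3(BJ)/def2-SVP in the gas phase and every barrier as measured from the complex of the two partners. The step has a barrier of 9.1 kcal/mol in electronic energy above the complex of the two partners at ωB97M-V/def2-TZVP//B3LYP-D3(BJ)/def2-SVP in the gas phase. The blind forecast of 6.0 kcal/mol for the barrier in electronic energy above the complex of the two partners at ωB97M-V/def2-TZVP//B3LYP-D3(BJ)/def2-SVP in the gas phase turned out 3.1 kcal/mol too low. Across the path as a whole, the calculation gives a reaction energy of -79.1 kcal/mol in electronic energy between the minima at the two ends of the path at ωB97M-V/def2-TZVP//B3LYP-D3(BJ)/def2-SVP in the gas phase. The path runs in one stage.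

Now the geometry of the saddle point, one forming contact at a time. The optimised structure has C6-C5 at 2.51 Å at the transition state. The forecast of 2.22 Å for C6-C5 turned out 0.29 Å too short. The other contact stands with C2-C7 at 2.49 Å. The forecast of 2.40 Å for C2-C7 turned out 0.09 Å too short, which counts as a hit. In the finished ring the computed values are C6-C5 at 1.51 Å at the product end of the path and C2-C7 at 1.52 Å.

For the electronic side of the step, the charges are IAO charges and the bond orders are of Wiberg's kind, in the IAO basis, at B3LYP-D3(BJ)/def2-SVP. The separate partners have the HOMO of partner A at -4.3 eV at B3LYP-D3(BJ)/def2-SVP and the LUMO of partner B at -0.2 eV at B3LYP-D3(BJ)/def2-SVP. The gap from the HOMO of partner B to the LUMO of partner A at B3LYP-D3(BJ)/def2-SVP, 6.2 eV, is larger than the gap from the HOMO of partner A to the LUMO of partner B at B3LYP-D3(BJ)/def2-SVP, 4.1 eV. On the charge between the partners, partner A has given up 0.12 e of charge at the transition state, and partner B has taken up 0.12 e of charge at the transition state.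

The bond orders come next. The bond order of C6-C5 at the transition state, 0.22, and that of C2-C7, 0.20, are about the same. Elsewhere among the reacting atoms the saddle point has C6-N1 with a bond order of 1.35 at the transition state, C5-C7 with a bond order of 2.65 and N1-C2 with a bond order of 1.36. C6-C5 has made 21% of its change in bond order, and C2-C7 has made 20% of its change in bond order. The blind forecast that the transition state would be early holds: the saddle point is early.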